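`CC(C)/[CH:7]=[S+:8]/[O-:9].C1CC([CH:3]=[CH2:5])C1`

The question set is to trace this step along its path, from the reactant end to the product end. The ring in which the bonds change holds five atoms, C7, S8, O9, C5 and C3, in the reaction as drawn, `CC(C)/[CH:7]=[S+:8]/[O-:9].C1CC([CH:3]=[CH2:5])C1>>CC(C)[C@H:7]1[S:8][O:9][CH2:5][C@@H:3]1C1CCC1`. As drawn, from left to right, this step is a 1,3-dipolar cycloaddition of a sulfine (a thiocarbonyl oxide) to an alkene. At the transition state this ring is exo.

In the left partner, C7 carries the isopropyl group and one hydrogen and is doubly bonded to S8. S8 bears the positive formal charge and is singly bonded to O9, which bears the negative one. In the other partner, C3 carries the cyclobutyl ring and is doubly bonded to the terminal methylene carbon C5. In the product, C7 is bonded to S8 and C3, O9 is bonded to S8 and C5, and C3 is bonded to C5, with no formal charges left. The isopropyl group stays on C7 and the cyclobutyl ring stays on C3.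

Two bonds form: C7-C3 is a new bond, and O9-C5 is a new bond that closes the ring. C7-S8 drops to a single bond, and C3-C5 drops to a single bond. S8-O9 is drawn single in both partner and product.

The path comes next. Energies are given in electronic energy at B3LYP-D3(BJ)/def2-SVP in the gas phase, unless something else is named, and a barrier is counted from the complex of the two partners. Bond orders are Wiberg bond orders in the IAO basis. The atoms to watch are C7 and C3 in one pair, O9 and C5 in the other. 26% into the stretch of the path in which the bonds change, the electronic energy at B3LYP-D3(BJ)/def2-SVP in the gas phase stands at 13.6 kcal/mol above the complex of the two partners; C7-C3 is 2.48 Å long (bond order 0.14), O9-C5 is 2.38 Å long (0.14).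

Where does the transition state lie? The transition state lies at 49% of the stretch of the path in which the bonds change. How far have the bond changes come there? Judged by how far the bond changes have come, the transition state is early. How high is this saddle point? The climb comes out as a 17.7 kcal/mol barrier in electronic energy above the complex of the two partners at B3LYP-D3(BJ)/def2-SVP in the gas phase. Beside it stands a 25.7 kcal/mol barrier in electronic energy above the complex of the two partners at ωB97M-V/def2-TZVP//B3LYP-D3(BJ)/def2-SVP in the gas phase.

Do C7-C3 and O9-C5 change together or one after the other? Along the path C7-C3 and O9-C5 change together. Which of the two has come further at the transition state? At the transition state, C7-C3 and O9-C5 are about equally far along. Where does each reach the midpoint of its change? C7-C3 reaches half of its change at 57% of the stretch of the path in which the bonds change, and O9-C5 reaches half of its change at 59% of that stretch.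

The same atoms, C7 and C3 with O9 and C5, come up once more on the path. 77% into the stretch of the path in which the bonds change, the electronic energy at B3LYP-D3(BJ)/def2-SVP in the gas phase stands at 4.0 kcal/mol above the complex of the two partners; C7-C3 is 1.93 Å long (bond order 0.78), O9-C5 is 1.82 Å long (0.74).

At 77% of that stretch the path is not yet at its end: the energy there lies 41.4 kcal/mol above the minimum at the product end of the path. The step has a reaction energy of -37.4 kcal/mol in electronic energy between the minima at the two ends of the path at B3LYP-D3(BJ)/def2-SVP in the gas phase. Oxidised sulfur needs a larger basis than def2-SVP. B3LYP-D3(BJ)/def2-SVP puts this step's reaction energy too low: on the same geometries ωB97M-V/def2-TZVP gives -30.8 kcal/mol.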